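Which end of the diene takes the sulfur when these two partners close a ring?

Notes to self, starting from the drawings. The diene is `Cl[C:1]([CH:3]=[CH2:5])=[CH2:7]`: a chain of four carbons, C7, C1, C3, C5, with double bonds at C7 and C1 and at C3 and C5. Chlorine is the inner substituent, on C1. The two chain ends are both methylene ends. C7 is bonded directly to C1, and C5 is bonded to C3. The chlorine is the only thing that tells the two ends apart.

The other partner is the thioketone `c1coc([C:6](c2ccco2)=[S:2])c1`. Its C6 carries S2 through a double bond and also bears two furan rings. Each partner has two reacting atoms, and there are two ways to pair them up. Each product is a six-membered ring holding one sulfur, and the two rings are isomers.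

Here is the sulfur far from inner substituent path as drawn: `Cl[C:1]([CH:3]=[CH2:5])=[CH2:7].c1coc([C:6](c2ccco2)=[S:2])c1>>Cl[C:1]1=[CH:3][CH2:5][S:2][C:6](c2ccco2)(c2ccco2)[CH2:7]1`. C5-S2 forms and C7-C6 forms.

Here is the sulfur near inner substituent path as drawn: `Cl[C:1]([CH:3]=[CH2:5])=[CH2:7].c1coc([C:6](c2ccco2)=[S:2])c1>>Cl[C:1]1=[CH:3][CH2:5][C:6](c2ccco2)(c2ccco2)[S:2][CH2:7]1`. C7-S2 forms and C5-C6 forms.

The rest of the bookkeeping is shared. C6-S2 drops to a single bond. C1-C3 rises to a double bond. C1-C7 and C3-C5 each drop to a single bond. The fork therefore lies only in which end of the diene meets which end of the thioketone.

Open questions for each path: how long are the two new bonds at the transition state, and which has come further? How high is each barrier? What differs in the charges at the two saddle points?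

A convention for what comes next: by bond order is meant the Wiberg bond order in the IAO basis, by charge the IAO charge, at B3LYP-D3(BJ)/def2-SVP.

Take the sulfur far from inner substituent path. The optimised structure has 2.51 Å for C7-C6 and 2.13 Å for C5-S2 at the transition state of the sulfur far from inner substituent path. Which of the two new bonds has come further here? C5-S2 is further along than C7-C6 at the transition state of the sulfur far from inner substituent path.

Now the sulfur near inner substituent path. Its saddle point shows 2.68 Å for C5-C6 and 2.08 Å for C7-S2 at the transition state of the sulfur near inner substituent path. Same question: at the transition state of the sulfur near inner substituent path, C5-C6 is less advanced than C7-S2.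

And where along the path do these saddle points stand? The transition state is central in both paths.

Now the energies. In these notes, the level is ωB97M-V/def2-TZVP//B3LYP-D3(BJ)/def2-SVP in the gas phase, the energies are given in electronic energy and a barrier is counted from the separated molecules, unless something else is named. Setting the two saddle points side by side, from the sulfur near inner substituent path to the sulfur far from inner substituent path the barrier in electronic energy above the separated molecules at ωB97M-V/def2-TZVP//B3LYP-D3(BJ)/def2-SVP in the gas phase goes down by 1.7 kcal/mol, from 14.1 kcal/mol to 12.4 kcal/mol. The sulfur far from inner substituent path is favoured over the sulfur near inner substituent path, of the paths computed. Only part of the levels tried name the same path, and the level of this verdict is ωB97M-V/def2-TZVP. For comparison, the barrier in electronic energy above the separated molecules at B3LYP-D3(BJ)/def2-SVP in the gas phase on the sulfur near inner substituent path, 7.5 kcal/mol, and that on the sulfur far from inner substituent path, 6.7 kcal/mol, are about the same. Turning to the two ring products, the reaction energy in electronic energy between the separate, relaxed molecules of the two sides at ωB97M-V/def2-TZVP//B3LYP-D3(BJ)/def2-SVP in the gas phase on the sulfur near inner substituent path, -36.7 kcal/mol, and that on the sulfur far from inner substituent path, -36.9 kcal/mol, are about the same.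

Back to the saddle points, this time to their charges, beginning at the diene ends. The calculation puts a charge of -0.30 e on C7 at the transition state of the sulfur far from inner substituent path beside a charge of -0.27 e on C5. The same two ends on the other path carry a charge of -0.27 e on C5 at the transition state of the sulfur near inner substituent path and a charge of -0.28 e on C7.

Next, the two atoms of the thioketone. At its carbon, the charge on C6 at the transition state of the sulfur near inner substituent path, -0.15 e, is more negative than that at the transition state of the sulfur far from inner substituent path, -0.11 e. At its sulfur, the charge on S2 at the transition state of the sulfur near inner substituent path, 0.07 e, is more positive than that at the transition state of the sulfur far from inner substituent path, 0.01 e.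

Does the charge on S2 at the transition state go along with the barrier here?

In this pair the lower barrier in electronic energy above the separated molecules at ωB97M-V/def2-TZVP//B3LYP-D3(BJ)/def2-SVP in the gas phase goes with the less positive charge on S2 at the transition state.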